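`O=[C:3]1[CH2:9][C:5](c2ccncc2)=[C:4](Cl)[CH2:1][O:7]1`

The chlorine sits on C4 and the pyridine ring sits on C5 in `O=[C:3]1[CH2:9][C:5](c2ccncc2)=[C:4](Cl)[CH2:1][O:7]1`, and these two carbons share the ring's one carbon-carbon double bond. The pyridine ring is attached through the carbon opposite its nitrogen. Each of the two substituted carbons has a methylene neighbour: C1 is bonded to C4, and C9 is bonded to C5. Both methylene carbons carry hydrogens alone. C1 is also bonded to the ring oxygen O7, and C9 to the carbonyl carbon C3, which holds O7 as well.

The starting material is a six-membered cyclic ester. Going round the ring, one meets the carbonyl carbon, a methylene, the carbon with the pyridine ring, the carbon with the chlorine, a second methylene and the ring oxygen. The carbonyl oxygen stands outside the ring.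

The drawn reaction takes this ring apart into two molecules. C9-C3 breaks and C1-O7 breaks. The fragment that leaves is carbon dioxide, `O=[C:3]=[O:7]`, made up of C3, O7 and the carbonyl oxygen. In it, O7-C3 rises to a double bond, and C3 ends up with two double bonds to oxygen. The four remaining ring carbons stay joined in an open chain, in the order C1, C4, C5, C9. C9-C5 rises to a double bond, C4-C1 rises to a double bond, and C5-C4 drops to a single bond. The product is the diene `Cl[C:4]([C:5](c1ccncc1)=[CH2:9])=[CH2:1]`, with C1 and C9 as its two methylene ends. The chlorine stays on C4 and the pyridine ring stays on C5, and these are now the two inner carbons of the diene.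

A card of this reaction's class is counted over 38 reactions that we have computed ourselves, each with a path that joins its two ends; each is, as drawn, a retro-hetero-Diels-Alder loss of carbon dioxide from a 3,6-dihydro-2-pyranone to a diene; all of them start from a 3,6-dihydro-2-pyranone with groups at positions 4 and 5, and have an aryl or hetaryl group as their varied group. Energies are electronic energies at ωB97M-V/def2-TZVP//B3LYP-D3(BJ)/def2-SVP in the gas phase; a barrier counts from the minimum at the reactant end of the path. On the card the middle eight tenths of the barriers run from 43.0 kcal/mol to 48.5 kcal/mol, around a median of 44.5 kcal/mol. With each member left out in turn, the median of the others misses its barrier by 1.7 kcal/mol on the mean and comes within two kcal/mol for 71% of them. Made without this reaction, the estimate is 44.5 kcal/mol. The barrier from the calculation itself is 48.7 kcal/mol. Against the card's middle eight tenths this barrier lies over the span's upper end. The estimate missed by 4.2 kcal/mol, too low; that is larger than the card's mean error of 1.7 kcal/mol. At the saddle point, C9-C3 measures 1.70 Å to 1.78 Å in eight of ten of the card's reactions, 1.75 Å by the card's estimate and 1.77 Å in the calculation; C1-O7 measures 2.17 Å to 2.25 Å in eight of ten of the card's reactions, 2.22 Å by the card's estimate and 2.18 Å in the calculation. By how far its bonds have changed, this is a central transition state.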